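Read from the drawing, the groups at the reacting atoms are a benzene ring on one end of a carbon-nitrogen double bond and a methyl group on the other, with an azide group on the same carbon as the benzene ring, in the reaction `CC(=O)Oc1ccc(/[C:9](=[N:3]\C)[N:8]=[N+:4]=[N-:1])cc1>>CC(=O)Oc1ccc(-[c:9]2[n:3](C)[n:1][n:4][n:8]2)cc1`. As drawn, from left to right, this step is an azide-tetrazole ring closure.

On the left stands one open-chain molecule, `CC(=O)Oc1ccc(/[C:9](=[N:3]\C)[N:8]=[N+:4]=[N-:1])cc1`. Its C9 has three partners: the benzene ring, N3 through a double bond, and N8 through a single bond. N3 carries the methyl group. N8 begins the azide chain of three nitrogen atoms, N8, N4 and N1, drawn with a positive formal charge on N4 and a negative formal charge on N1. The benzene ring bears an acetate ester, linked through its oxygen atom at the position para to C9.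

On the right stands again one molecule, `CC(=O)Oc1ccc(-[c:9]2[n:3](C)[n:1][n:4][n:8]2)cc1`, drawn with no formal charges. It holds a five-membered ring of one carbon atom and four nitrogen atoms. Going round that ring from C9, the atoms are N3, N1, N4 and N8. The one new bond is N3-N1, which joins the terminal atom of the azide chain to the nitrogen atom that carries the methyl group. No bond breaks as drawn. N3 now has three partners: the methyl carbon, C9 and N1. Written with alternating single and double bonds, the ring shows that N3-C9 and N8-N4 each drop to a single bond, and C9-N8 rises to a double bond.

The geometries come from B3LYP-D3(BJ)/def2-SVP and stay the same at both levels; the energies are electronic, in the gas phase; by reaction energy is meant the difference between the reactant and the product, each at its lowest located minimum. At M06-2X/def2-TZVP this step's reaction energy is -20.8 kcal/mol; at ωB97M-V/def2-TZVP it is -23.5 kcal/mol; the shift is -2.7 kcal/mol. Among the 401 steps counted for this class, the median shift is -2.4 kcal/mol, with eight of ten between -2.9 kcal/mol and -2.2 kcal/mol; this step, one of those counted, lies inside that span. On a further step of the class, its reaction energy at M06-2X/def2-TZVP less 2.4 kcal/mol stands for the one at ωB97M-V/def2-TZVP; 0.5 kcal/mol is the margin, as far as that span reaches from the median; the margin tells how well the one level can stand in for the other in this class, not how accurate either is. On this step: -20.8 kcal/mol less 2.4 kcal/mol gives -23.2 kcal/mol, against -23.5 kcal/mol at ωB97M-V/def2-TZVP; the difference, 0.3 kcal/mol, is inside the margin.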